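What does the step `CC(=O)[C:5]#[N+:8][S-:2].CC(C)(C)[C:6]#[CH:7]>>CC(=O)[c:5]1[n:8][s:2][c:6](C(C)(C)C)[cH:7]1` join, and where does each group end up?

On the left, an acetyl group sits on C5 of `CC(=O)[C:5]#[N+:8][S-:2]`; C5 is triply bonded to N8, which carries the positive formal charge and is bonded to S2, which carries the negative one. In the other reactant, `[CH:7]#[C:6]C(C)(C)C`, a tert-butyl group sits on C6 and a single hydrogen on C7, the two carbons of a terminal triple bond. The step drawn here, read from left to right, is a 1,3-dipolar cycloaddition of a nitrile sulfide to an alkyne.

The product `CC(=O)[c:5]1[cH:7][c:6](C(C)(C)C)[s:2][n:8]1` is a five-membered ring of one sulfur, one nitrogen and three carbons, and it carries no formal charges. Two new bonds appear on the product side: C5-C7 forms and S2-C6 forms. The drawing marks none as broken. C5-N8 and C7-C6, both triple on the left, stand as ring bonds on the right. In the ring, C5 bears the acetyl group and is bonded to N8 and C7; C7 bears the hydrogen and is bonded to C6; C6 bears the tert-butyl group and is bonded to S2, which closes the ring at N8.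

A reaction energy is the difference between the separate, relaxed molecules of the two sides; the geometries come from B3LYP-D3(BJ)/def2-SVP and stay the same at both levels; the energies are electronic, in the gas phase. This step's reaction energy is -87.5 kcal/mol at B3LYP-D3(BJ)/def2-SVP and -83.8 kcal/mol at B3LYP-D3(BJ)/def2-TZVP; the shift is +3.7 kcal/mol. Among the 396 steps counted for this class, the same change of level shifts the reaction energy by +3.0 kcal/mol in the median, by +1.8 kcal/mol to +4.3 kcal/mol in eight of ten; among those counted, this step lies inside that span. With a further step of this class in hand, the estimate of the reaction energy at B3LYP-D3(BJ)/def2-TZVP is the value at B3LYP-D3(BJ)/def2-SVP plus 3.0 kcal/mol, allowing 1.3 kcal/mol (how far the span above reaches from its median); the margin tells how well the one level can stand in for the other in this class, not how accurate either is. Applied to this step, the rule turns -87.5 kcal/mol into -84.5 kcal/mol (plus 3.0 kcal/mol), against -83.8 kcal/mol at B3LYP-D3(BJ)/def2-TZVP; the difference, 0.7 kcal/mol, is inside the margin. B3LYP-D3(BJ)/def2-TZVP puts this step's reaction energy too high: on the same geometries ωB97M-V/def2-TZVP gives -93.9 kcal/mol.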